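What happens to the barrier of this ring opening, `C[Si](C)(C)C[C:6]1=[CH:1][C@H:2](C)[O:5]1>>C[Si](C)(C)C[C:6](/[CH:1]=[CH:2]/C)=[O:5]`, when the (trimethylsilyl)methyl group on C6 gives way to a trimethylsiloxy group?

Both reactants, `C[C@H:2]1[CH:1]=[C:6](C[Si](C)(C)C)[O:5]1` and `C[C@H:2]1[CH:1]=[C:6](O[Si](C)(C)C)[O:5]1`, are four-membered rings with one oxygen in the ring. O5 is bonded to C2 and to C6, C6 carries a double bond to C1, and C2 bears a methyl group. In the opening, O5-C2 breaks, O5-C6 rises to a double bond, C1-C2 rises to a double bond, and C6-C1 drops to a single bond. The one group that differs sits directly on C6, an atom of two of these changing bonds.

The forecaster reasoned that C6 would take on carbonyl character at the transition state. Anything that stabilises a forming carbonyl there should lower the barrier. The oxygen lone pair of the trimethylsiloxy group was expected to feed into C6 and to lead toward a silyl ester. The forecaster judged that part of this help would be spent already in the reactant, but that the gain at the forming carbonyl would be the greater. The (trimethylsilyl)methyl group was thought to offer donation from its carbon-silicon bond and to leave a ketone. The forecaster concluded that the trimethylsiloxy member would have the lower barrier, and it guessed a size for the gap.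

What follows is electronic energy at ωB97M-V/def2-TZVP on geometries from B3LYP-D3(BJ)/def2-SVP in the gas phase wherever nothing else is named, with each barrier counted from the reactant at its lowest located minimum. On the direction of the effect, the blind forecast that the trimethylsiloxy member would have the lower barrier holds: the barrier in electronic energy above the reactant at its lowest located minimum at ωB97M-V/def2-TZVP//B3LYP-D3(BJ)/def2-SVP in the gas phase for the trimethylsiloxy member, 20.7 kcal/mol, is lower than that for the (trimethylsilyl)methyl member, 25.0 kcal/mol. The blind forecast of 3.0 kcal/mol for the gap by which the trimethylsiloxy member would lie below the other, both barriers taken in electronic energy above the reactant at its lowest located minimum at ωB97M-V/def2-TZVP//B3LYP-D3(BJ)/def2-SVP in the gas phase, came out 1.3 kcal/mol too small, which counts as a hit. In the calculation, the barrier in electronic energy above the reactant at its lowest located minimum at ωB97M-V/def2-TZVP//B3LYP-D3(BJ)/def2-SVP in the gas phase of the trimethylsiloxy member lies 4.3 kcal/mol below that of the (trimethylsilyl)methyl member.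

The transition states come next. Charges are IAO charges and bond orders are Wiberg bond orders in the IAO basis, at B3LYP-D3(BJ)/def2-SVP. The bond to ask about is the one that breaks, O5-C2, together with the carbon it leaves behind. The two members are about the same in the share of its change in bond order that O5-C2 has made and the charge on C2, all at the transition state. The oxygen of that bond is also the atom bonded to C6, the carbon that carries the varied group. At O5, the charge on O5 at the transition state of the (trimethylsilyl)methyl member, -0.47 e, is more positive than that at the transition state of the trimethylsiloxy member, -0.50 e. Along the path, the transition state is central in both members.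

The step ends at the open-chain products, the ketone `C/C=C/C(=O)C[Si](C)(C)C` in one member and the silyl ester `C/C=C/C(=O)O[Si](C)(C)C` in the other. For these two ends, the reaction energy in electronic energy between the separate, relaxed molecules of the two sides at ωB97M-V/def2-TZVP//B3LYP-D3(BJ)/def2-SVP in the gas phase for the trimethylsiloxy member, -37.1 kcal/mol, is lower than that for the (trimethylsilyl)methyl member, -24.9 kcal/mol.

For comparison with the first pair of barriers, the barrier in electronic energy above the reactant at its lowest located minimum at B3LYP-D3(BJ)/def2-SVP in the gas phase for the trimethylsiloxy member, 18.4 kcal/mol, is lower than that for the (trimethylsilyl)methyl member, 22.3 kcal/mol.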